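`Fc1ccccc1[C:7]1=[CH:6][CH2:4][CH2:5]1>>Fc1ccccc1[C:7]([CH:6]=[CH2:4])=[CH2:5]`

`N#Cc1cccc([C:7]2=[CH:6][CH2:4][CH2:5]2)c1>>N#Cc1cccc([C:7]([CH:6]=[CH2:4])=[CH2:5])c1`

Each of the two reactions drawn here, read from left to right, is an electrocyclic ring opening of a cyclobutene.

What stays the same in both reactions is the carbon skeleton that reacts: a four-membered ring with one double bond, carrying a substituted phenyl group on one of its two alkene carbons. Labelled, the ring runs from C7 to C6, on to C4, on to C5 and back to C7. C7 and C6 are the alkene carbons, C6 bearing one hydrogen, while C4 and C5 are methylene carbons joined to each other. As drawn, C4-C5 breaks and no bond forms. C6-C7 drops to a single bond, C4-C6 rises to a double bond, and C7-C5 rises to a double bond. Each product is an open-chain diene whose four carbons run C4, C6, C7, C5, with C4 and C5 as methylene ends and the aryl group on the inner carbon C7. That aryl group is the part that differs. It is attached to C7, which keeps its three neighbours and lies next to C5, an end of the breaking bond. In the 2-fluorophenyl member, fluorine stands on the benzene ring carbon adjacent to the one bonded to C7. In the 3-cyanophenyl member, a cyano group stands one ring position beyond that. Both substituents lie outside the reacting atoms.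

The zero of both barriers is the reactant at its lowest located minimum; which barrier is the lower is said only for gaps over 1.0 kcal/mol; the level and the medium stay the same throughout: B3LYP-D3(BJ)/def2-SVP, in the gas phase; one set of geometries, from B3LYP-D3(BJ)/def2-SVP, serves both kinds of energy, and the harmonic frequencies come from there too; the zero-point-corrected energy is the electronic energy plus the zero-point energy of the harmonic vibrations. In electronic energy, the 2-fluorophenyl member has a barrier of 37.0 kcal/mol and the 3-cyanophenyl member one of 35.4 kcal/mol; between the two lies a gap of 1.6 kcal/mol, the 3-cyanophenyl member being the lower. The 2-fluorophenyl member's barrier stands at 35.1 kcal/mol and the 3-cyanophenyl member's at 33.6 kcal/mol in the zero-point-corrected energy: the 3-cyanophenyl member has the lower barrier, by 1.5 kcal/mol. The barriers move by -1.9 kcal/mol for the 2-fluorophenyl member and by -1.8 kcal/mol for the 3-cyanophenyl member between electronic energy and the zero-point-corrected energy; the gap, the 3-cyanophenyl member's barrier less the 2-fluorophenyl member's, goes from -1.6 kcal/mol to -1.5 kcal/mol: a move of 0.1 kcal/mol. Among 177 counted pairs that 120 reactions of the class form, the sizes of the moves have these medians: 1.8 kcal/mol for a barrier, 0.1 kcal/mol for a gap; for eight of ten gaps the move is 0.3 kcal/mol or less; of the 110 pairs whose gap is called in electronic energy, the order in the zero-point-corrected energy is the same in 109, the reverse in none and too close to call in 1; the count takes in this pair too. If a further pair of this class is in question, the gap in the zero-point-corrected energy is usually found within 0.3 kcal/mol of the gap in electronic energy; against a gap's 0.1 kcal/mol, a barrier's own median move is 1.8 kcal/mol: twice as much or more; the 0.3 kcal/mol comes from the spread of the gaps' moves and says nothing of the error of the harmonic treatment. Here the gap moves by 0.1 kcal/mol, which is within the allowance of 0.3 kcal/mol; the pair's order holds: the 3-cyanophenyl member has the lower barrier in electronic energy and in the zero-point-corrected energy.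

How often such an estimate holds was counted on some computed cases of the class; for further cases it may hold less often.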